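Let us start with what you can read off the drawing of `CC1(O)[CH2:7][CH:8]=[CH:2][CH2:9]1`. You have a ring of five carbon atoms. One ring carbon carries a methyl group and a hydroxyl group, and it is joined to both C7 and C9. C7 bears H7, C9 bears H9, and between these two carbons runs the alkene C8-C2. So each of the two hydrogens sits on a carbon next to the double bond, one at each end of the chain from C7 through C8 and C2 to C9.

What has to happen to reach `CC1(O)[CH:7]=[CH:8][CH:2]=[CH:9]1` and `[H][H]`? C7-H7 breaks, C9-H9 breaks, and H7-H9 forms. In the carbon chain, C7-C8 rises to a double bond, C8-C2 drops to a single bond, and C2-C9 rises to a double bond.

What would you expect from the structures alone? The forecaster reasoned that the two hydrogens would leave as a pair while the double bond shifts. It thought that no intermediate would be needed, so that the path should run in a single stage. The forecaster judged that the methyl and hydroxyl groups would do almost nothing for the transition state. It reasoned that two bonds from carbon to hydrogen would be traded for one bond between the hydrogens and one further pi bond, so that the step should cost energy. From that cost the forecaster inferred that the transition state would lie toward the product side and that the barrier would be high. The forecaster also argued that the hydrogens would have to stretch away from carbon in order to come within reach of each other, so that C9-H9 should change before H7-H9.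

Now walk along the path with me. Two conventions are needed for that. On the words for the bonds, by bond order is meant the Wiberg bond order in the IAO basis, by charge the IAO charge. On the energies, the level is B3LYP-D3(BJ)/def2-SVP in the gas phase and the energies are given in electronic energy, unless something else is named; a barrier is counted from the minimum at the reactant end of the path.

Where do the two hydrogens stand near the start of the stretch? Look at their distances to carbon and to each other: at 7% of the stretch of the path in which the bonds change the electronic energy at B3LYP-D3(BJ)/def2-SVP in the gas phase is 33.0 kcal/mol above the minimum at the reactant end of the path, with H7-H9 at 1.47 Å (bond order 0.06), C7-H7 at 1.23 Å (0.84), C9-H9 at 1.23 Å (0.84).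

Next, keep your eye on the same three distances close to the top of the profile, where at 47% of that stretch the energy is 65.1 kcal/mol, with H7-H9 at 0.92 Å (bond order 0.59), C7-H7 at 1.65 Å (0.30), C9-H9 at 1.65 Å (0.30).

Where exactly is the top? The calculation finds that the transition state comes at 44% of the stretch of the path in which the bonds change. On its position, the blind forecast that the transition state would be late holds: judged by how far the bond changes have come, the transition state is late.

How high is it? The calculation gives a barrier of 65.3 kcal/mol in electronic energy above the minimum at the reactant end of the path at B3LYP-D3(BJ)/def2-SVP in the gas phase. A second functional on the same geometry gives a barrier of 69.6 kcal/mol in electronic energy above the minimum at the reactant end of the path at ωB97M-V/def2-TZVP//B3LYP-D3(BJ)/def2-SVP in the gas phase. On the height, the blind forecast of 68.0 kcal/mol for the barrier in electronic energy above the minimum at the reactant end of the path at B3LYP-D3(BJ)/def2-SVP in the gas phase came out 2.7 kcal/mol too high.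

How do the two bonds from carbon to hydrogen relate to each other? The calculation finds that along the path C7-H7 and C9-H9 change together. On the shape of the path, the blind forecast that the path would run in one stage holds: the path runs in one stage. And on the sequence, the forecast that C9-H9 would change before H7-H9 along the path has the numbers leaning for it: the bond orders put C9-H9 ahead, though the lead is not wide enough on every measure for a firm call.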